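Notes to self on the forecast-versus-calculation check for `[CH2:6]=[CH:9][O:8][CH2:7][C:4](=[CH2:5])c1ccc(Cl)cc1` going to `C=C(CCC=O)c1ccc(Cl)cc1`. The forecaster could see the two drawn structures, the list of bonds that change, and the fact that the path in question is the chair. It could see no energy, no length and no bond order.

What the drawings say, atom by atom. C4 carries the chlorophenyl ring and is joined to both C5 and C7. C7 hangs on O8, O8 on C9, and C9 is doubly bonded to C6. C6-C5 forms. O8-C7 breaks. C9-O8 rises to a double bond, and so does C7-C4. C6-C9 drops to a single bond, and so does C4-C5. The labelled version is `Clc1ccc([C:4]([CH2:7][O:8][CH:9]=[CH2:6])=[CH2:5])cc1>>Clc1ccc([C:4](=[CH2:7])[CH2:5][CH2:6][CH:9]=[O:8])cc1`. The reacting atoms C4, C5, C6, C9, O8 and C7 make a ring of six atoms at the transition state, in the chair shape.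

Now the forecast. The forecaster reasoned that the aryl group on C4 would stay conjugated throughout, so it should give no special push. The forecaster thought the chlorine would be too remote to alter what happens at C5 and C7. The barrier was therefore expected to lie close to that of the unsubstituted parent rearrangement, and the forecaster argued that the polarizability of the aryl group should take a little off it. For the geometry, the forecaster expected the carbon-oxygen bond to be visibly stretched at the saddle point, while it expected the new carbon-carbon contact to be still long. The forecaster judged that bond making and bond breaking would be balanced, so it expected a central transition state.

On to the computed geometry. The bond being given up starts from an O8-C7 distance of 1.43 Å at the reactant end of the path, and the optimised saddle point has an O8-C7 distance of 1.90 Å at the transition state. The forecast of 1.92 Å for O8-C7 was 0.02 Å too long, which counts as a hit. The other end of the ring shows a C6-C5 distance of 2.32 Å, on its way to a C6-C5 distance of 1.54 Å at the product end of the path. For this contact, the blind forecast of 2.25 Å for C6-C5 at the transition state was 0.07 Å too short, which counts as a hit.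

The energy needs its convention once: what follows is electronic energy at PBE0-D3(BJ)/def2-TZVP on geometries from B3LYP-D3(BJ)/def2-SVP in the gas phase wherever nothing else is named, with each barrier counted from the minimum at the reactant end of the path. The calculation finds a barrier of 25.9 kcal/mol in electronic energy above the minimum at the reactant end of the path at PBE0-D3(BJ)/def2-TZVP//B3LYP-D3(BJ)/def2-SVP in the gas phase. The blind forecast of 27.0 kcal/mol for the barrier in electronic energy above the minimum at the reactant end of the path at PBE0-D3(BJ)/def2-TZVP//B3LYP-D3(BJ)/def2-SVP in the gas phase was 1.1 kcal/mol too high, which counts as a hit. The other side of the path comes with a reaction energy of -18.9 kcal/mol in electronic energy between the minima at the two ends of the path at PBE0-D3(BJ)/def2-TZVP//B3LYP-D3(BJ)/def2-SVP in the gas phase.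

Then the question of where on the path the saddle point sits. A word on definitions: charges are IAO charges and bond orders are Wiberg bond orders in the IAO basis, at B3LYP-D3(BJ)/def2-SVP. The two sigma bonds have a bond order of 0.33 for C6-C5 at the transition state and a bond order of 0.46 for O8-C7. Put as progress, C6-C5 has made 33% of its change in bond order, and O8-C7 has made 51% of its change in bond order. As a single figure, the two forming and breaking bonds have made 42% of their change in bond order on average. Regarding position, the blind forecast that the transition state would be central holds: the transition state is central.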